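Read `COC(=O)[N-:6][N+:7](C)=[CH2:8].N#CC[CH:5]=[CH2:9]>>COC(=O)[N:6]1[N:7](C)[CH2:8][CH2:9][C@H:5]1CC#N` for the bonds that change: C8-C9 and N6-C5 form, while C8-N7 and C9-C5 each drop to a single bond. As drawn, from left to right, this step is a 1,3-dipolar cycloaddition of an azomethine imine to an alkene.

What are the two molecules you start from? In `[CH2:8]=[N+:7](C)[N-:6]C(=O)OC` the formal charges stand on neighbouring atoms: N6 carries the minus and N7 the plus. N6 also bears a methoxycarbonyl group. N7 bears a methyl group and has its double bond to C8, a methylene end with two hydrogens. What about the other molecule? `[CH2:9]=[CH:5]CC#N` has a double bond between C5 and C9. C9 is a methylene end as well, with two hydrogens and nothing else. C5 bears one hydrogen and a cyanomethyl group, so the cyano group stands one carbon away from it.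

Which atom meets which? Read it off the labels: methylene end C8 meets methylene end C9, and the charged nitrogen N6 meets C5, the alkene carbon with the substituent. N7 takes on no new partner; it only loses its double bond. No bond of the methoxycarbonyl group or of the cyano group changes.

And what is new in `COC(=O)[N:6]1[C@H:5](CC#N)[CH2:9][CH2:8][N:7]1C`? It has a five-membered ring of two nitrogens and three carbons, and it carries no formal charge. C5 is now a stereocentre, with the configuration as drawn, and it holds the cyanomethyl group, a ring hydrogen and its bond to N6.

The geometries come from B3LYP-D3(BJ)/def2-SVP; the barriers, electronic energies in the gas phase, count from the complex of the two partners. The barriers here count from the complex to which the two molecules first bind: at B3LYP-D3(BJ)/def2-SVP it lies 12.7 kcal/mol below them, and from them the barrier would read -4.7 kcal/mol, a negative number. One caution: in a basis of this size each partner borrows the other's basis functions once the two are close, which lowers the complex and the transition state by a few kcal/mol against the separated molecules (basis-set superposition). +4.0 kcal/mol: by so much this step's barrier moves from B3LYP-D3(BJ)/def2-SVP, 8.0 kcal/mol, to ωB97M-V/def2-TZVP, 12.0 kcal/mol. The class's own record, 133 steps computed alike: a median move of +3.7 kcal/mol, eight of ten from +2.5 kcal/mol to +4.4 kcal/mol: this step lies inside that span. Add the class's median to a barrier at B3LYP-D3(BJ)/def2-SVP: in eight of ten or more of these steps the sum lay within 1.2 kcal/mol of the barrier at ωB97M-V/def2-TZVP; on a next step of the class allow for as much. On this step itself 8.0 kcal/mol with the median added gives 11.7 kcal/mol, 0.3 kcal/mol from the 12.0 kcal/mol at ωB97M-V/def2-TZVP: within that allowance; with nothing added the two barriers lie 4.0 kcal/mol apart; this step is itself among the 133 steps counted.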